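`O=c1o[cH:6][cH:3][cH:9][cH:5]1.C1CC1[CH:4]=[CH2:2]>>O=C1O[C@@H:6]2[CH:3]=[CH:9][C@H:5]1[C@@H:4](C1CC1)[CH2:2]2`

`O=c1o[cH:6][cH:3][cH:9][cH:5]1.CC(=O)N(C)[CH:4]=[CH2:2]>>CC(=O)N(C)[C@@H:4]1[C@H:5]2C(=O)O[C@H:6]([CH:3]=[CH:9]2)[CH2:2]1`

The two reactions shown share their class: either one, taken from left to right as drawn, is a Diels-Alder reaction of a 2-pyrone with an alkene.

The cyclopropyl member and the acetyl(methyl)amino member have the same pyrone on the left-hand side: a six-membered ring of the ring oxygen, the carbonyl carbon and the four ring carbons C6, C3, C9 and C5. Beside it stands an alkene with the carbons C4 and C2. The right-hand side of each reaction is one bicyclic product. Its new bonds are C5-C4 and C6-C2, so a six-membered carbocycle closes through C5, C4, C2, C6, C3 and C9, and the carbonyl carbon and ring oxygen now bridge C5 and C6. No bond between atoms is drawn as broken. In the drawing, C4-C2 drops to a single bond, C9-C3 rises to a double bond, and C5-C9 and C3-C6 each drop to a single bond. The one group that is changed stands on C4. The cyclopropyl member carries a cyclopropyl ring there, joined through one of its carbons; the acetyl(methyl)amino member carries a nitrogen bearing a methyl and an acetyl group, joined through that nitrogen. On the right-hand side the group remains on C4, directly on an atom that has a new bond, and next to C5 and C2.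

Structures are not part of the comparison: reactants and products are the gas-phase ones in both media; which member has the lower, that is the more negative, reaction energy is said only for differences above 1.0 kcal/mol; the four reaction energies are electronic energies, computed at B3LYP-D3(BJ)/def2-SVP; both reaction energies are defined alike: the difference between the separate, relaxed molecules of the two sides, with the left-hand side subtracted.

The cyclopropyl member's reaction energy in the gas phase amounts to -25.6 kcal/mol, the acetyl(methyl)amino member's to -18.8 kcal/mol; the two differ by 6.8 kcal/mol, with the cyclopropyl member the lower.

The cyclopropyl member has a reaction energy of -25.1 kcal/mol in a conductor-like polarizable continuum model of toluene, the acetyl(methyl)amino member one of -19.1 kcal/mol, so that the cyclopropyl member lies 6.0 kcal/mol lower.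

On paper, the acetyl(methyl)amino member's reaction forwards and the cyclopropyl member's backwards add up to an exchange, whose energy is the acetyl(methyl)amino member's reaction energy less the cyclopropyl member's.

The step from the gas phase to the conductor-like model of toluene changes the reaction energy of the cyclopropyl member by +0.5 kcal/mol and that of the acetyl(methyl)amino member by -0.3 kcal/mol; the difference was +6.8 kcal/mol and becomes +6.0 kcal/mol: a change of 0.8 kcal/mol.

In this class, where 178 pairs of 125 reactions are counted, this change of medium shifts a reaction energy by 0.5 kcal/mol and the difference within a pair by 0.2 kcal/mol, median sizes; in eight pairs out of ten the difference changes by at most 0.4 kcal/mol; of 124 pairs with a lower member in the gas phase, that member is still the lower in the conductor-like model of toluene in 120, the other one in none, and the call is too close in 4; this pair was itself counted.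

If a further pair from the class is to be judged, estimate the difference in the conductor-like model of toluene by the one in the gas phase; eight times out of ten the two lie within 0.4 kcal/mol; the lower member stays the lower in 120 of 124 pairs that can be ranked; the 0.2 kcal/mol of a difference compares with 0.5 kcal/mol for a reaction energy on its own: at least double; the counts compare one setting with the other and give no verdict on the continuum model.

For this pair the rule is off by 0.8 kcal/mol, a miss outside the 0.4 kcal/mol that covers eight pairs in ten; in the gas phase as in the conductor-like model of toluene, the lower reaction energy belongs to the cyclopropyl member.

How often such an estimate holds was counted on some computed cases of the class; for further cases it may hold less often.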